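The reaction on the page: `c1(onc(n1)-c1ccc(Oc2ccccc2)cc1)-c1cc[c:8]([O-:4])c(c1)F.c1(ccc(cc1)F)[CH2:5][Br:6]>>c1c(cccc1)Oc1ccc(-c2noc(-c3cc(F)[c:8]([O:4][CH2:5]c4ccc(F)cc4)cc3)n2)cc1.[Br-:6]`. On seeing these structures the forecaster thought of O4 attacking C5 from the back while bromide leaves. In the drawing O4 carries the negative charge and sits on C8, and a fluorine stands on the ring carbon next to C8. C5 is a methylene carbon, bound to Br6 and to a second fluorinated ring. In the products O4 is bound to both C5 and C8, and Br6 stands alone as bromide. O4-C5 forms and C5-Br6 breaks. As drawn, the step is a substitution of halide by an aryloxide.

The forecaster judged this anion to be a weak nucleophile. It reasoned that the charge on O4 would spread into the ring and on to the oxadiazole, and that the ortho fluorine would pull density away. Both effects should raise the barrier above that of a plain phenoxide. On the other side the benzylic carbon should help through conjugation with its ring, and bromide should be an excellent leaving group. The forecaster argued that the anion must give up charge, so a clearly positive barrier should remain. The forecaster pictured an open transition state at this benzylic centre. The bond to bromine should be stretched, and the distance from O4 to C5 should stay well beyond that of a finished ether bond.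

A neural network potential named OrbMol v2 supplied the geometries and energies. Counting starts at the complex of both partners, in gas-phase electronic energy, if nothing else is said. For this step the calculation gives a barrier that comes to 15.6 kcal/mol. The blind forecast of 11.0 kcal/mol for the barrier lies 4.6 kcal/mol under the calculated value. The path started from a single starting conformer.

Now for the bonds themselves. The charges and the Wiberg bond orders come from GFN2-xTB. Bond by bond, the saddle point carries an O4-C5 bond order of 0.30 at the saddle point, a C5-Br6 bond order of 0.46 and an O4-C8 bond order of 1.36.

Next, the distances around the leaving bromide. The optimised structures have C5-Br6 at 1.98 Å at the path's start and C5-Br6 measuring 2.52 Å in the transition state. The forecast of 2.38 Å for C5-Br6 is 0.14 Å shorter than the calculated value.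

The last distance belongs to the new bond from oxygen to carbon. The computed geometries give O4-C5 at 1.45 Å at the path's product end and O4-C5 measuring 2.02 Å at the transition state. The forecast of 2.03 Å for O4-C5 is 0.01 Å longer than the calculated value. The potential imitates ωB97M-V in def2-TZVPD.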